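`C/[N+:7]([CH2-:8])=[CH:1]/[C:5](C)=[O:10].CO[C:6]#[CH:4]>>CO[C:6]1=[CH:4][C@H:1]([C:5](C)=[O:10])[N:7](C)[CH2:8]1`

`C/[N+:7]([CH2-:8])=[CH:1]/[C:5](C)=O.OC[C:6]#[CH:4]>>C[N:7]1[CH2:8][C:6](CO)=[CH:4][C@H:1]1[C:5](C)=O`

One class holds both reactions shown: taken from left to right as drawn, either one is a 1,3-dipolar cycloaddition of an azomethine ylide to an alkyne.

Both reactions share the same azomethine ylide on the left-hand side: N7 carries a positive formal charge and C8, a methylene end bonded to N7, a negative one, while C1 is double-bonded to N7 and bears the acetyl group through C5. The second molecule on the left-hand side is a terminal alkyne with the triple bond C4-C6, in which C4 carries hydrogen and C6 carries the group that differs. Each right-hand side is one neutral molecule, a five-membered ring with one nitrogen atom. Two bonds are new on the right-hand side of both reactions: C1-C4 and C8-C6. No pair of atoms loses its bond altogether. C4-C6 is triple on the left-hand side and double on the right-hand side, and the carbon-nitrogen double bond between C1 and N7 is a single bond on the right-hand side, where both formal charges are gone. The one changed group is the substituent on C6. The methoxy member has a methoxy group, attached through its oxygen; the hydroxymethyl member has a hydroxymethyl group, attached through its carbon. On both sides this group sits directly on C6, an atom whose bonds change: an alkyne carbon on the left-hand side, and on the right-hand side a ring carbon double-bonded to C4.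

The four reaction energies are electronic energies, computed at B3LYP-D3(BJ)/def2-SVP; the same structures, those optimised in the gas phase, are used in both media; lower means further towards the negative; at 1.0 kcal/mol or less apart, two reaction energies are too close to call; right-hand side less left-hand side, taken between the separate, relaxed molecules of the two sides: that is either member's reaction energy.

In the gas phase the methoxy member shows a reaction energy of -78.8 kcal/mol, the hydroxymethyl member one of -70.3 kcal/mol: a difference of 8.5 kcal/mol, and the methoxy member lies lower.

The methoxy member's reaction energy in a conductor-like polarizable continuum model of acetonitrile amounts to -72.8 kcal/mol, the hydroxymethyl member's to -64.5 kcal/mol: a difference of 8.3 kcal/mol, and the methoxy member lies lower.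

Run the hydroxymethyl member's reaction forwards and the methoxy member's backwards, on paper: the energy of that exchange is the hydroxymethyl member's reaction energy less the methoxy member's.

As the medium changes, the methoxy member's reaction energy shifts by +6.0 kcal/mol, the hydroxymethyl member's by +5.8 kcal/mol; the difference was +8.5 kcal/mol and becomes +8.3 kcal/mol: a change of 0.2 kcal/mol.

The count for this class covers 545 pairs built from 374 reactions: a pair's difference changes by a median of 0.8 kcal/mol, against 4.2 kcal/mol for a reaction energy alone, both as sizes; in eight pairs out of ten the change is 1.5 kcal/mol or less; a lower member is named in the gas phase in 468 pairs; in the conductor-like model of acetonitrile that member stays lower in 444, gives way in none, and the call is too close in 24; this pair is part of that count.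

Given a further pair from this class, no correction is applied: the difference in the gas phase is taken over in the conductor-like model of acetonitrile, and eight times out of ten that misses by 1.5 kcal/mol or less; in 444 of the 468 ranked pairs the lower member stays the same; one reaction energy alone shifts by 4.2 kcal/mol in the median, at least double the 0.8 kcal/mol of a difference; whether the continuum model is right in itself, these counts do not say.

The rule, applied to this pair, misses by 0.2 kcal/mol, within the 1.5 kcal/mol allowed; and the methoxy member keeps the lower reaction energy from the gas phase to the conductor-like model of acetonitrile.

How often such an estimate holds was counted on some computed cases of the class; for further cases it may hold less often.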